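Look at the drawing: `[O:5]=C(N)[c:1]1[c:8](-[c:2]2[c:7]([F:4])ccc(F)[cH:6]2)[n:3]c(-c2ccnc(n2)N)s1`. Start at the amino group on the pyrimidine ring, sitting between the ring nitrogens, and walk round that ring to the carbon that joins it to the thiazole ring. You land on the thiazole carbon between sulfur and N3. Step across sulfur and you reach C1, which carries a primary amide whose carbonyl oxygen is O5. From C1 go on to C8, and there the walk leaves the thiazole ring for a benzene ring, which holds fluorine F4 on C7 and another fluorine on the carbon next to C6. Both geometries and energies stem from the neural network potential OrbMol v2. The bond you have just crossed, C8-C2, is the moving part. What happens here is a turn about the bond between two aromatic rings, through the flat form. Which atoms guard that bond? Of the four atoms beside the axis, N3 is bare, C1 bears an acyl carbon, C6 bears a hydrogen and C7 bears a fluorine. Which of them meet on the way? Going through the plane brings C1 past C6 and N3 past C7. A second flat form, C1 beside C7, was left out. The drawing leaves you with open questions, and you can take them in turn. How far do the rings turn? The twist of one ring against the other reads 2° at the saddle, against about 60° in the form it leaves and about 55° in the form it reaches, and the torsion angle C1-C8-C2-C7 is -177° at the transition state. The potential aims to copy ωB97M-V/def2-TZVPD. Does the axis stretch? C8-C2 is 1.48 Å at all three points. Does the ring junction bend? In the form it leaves the angle N3-C8-C2 is 118°, at the saddle point 118°, in the form it reaches 119°. How tight are the meetings? At the saddle point, where C1 meets C6, O5···H6 is down to 2.17 Å, and where N3 passes C7, N3···F4 closes to 2.60 Å in the transition structure. Now for the price of the turn. The measure is gas-phase electronic energy, from the first minimum, unless noted. The turn carries a barrier of 4.9 kcal/mol in electronic energy. The path started from one initial conformer. Add heat and motion and the crossing carries a barrier of 5.7 kcal/mol in free energy at 298 K, low modes after Grimme. Where do you land? The end lies at 0.3 kcal/mol in electronic energy against the start, which counts as level. In free energy at 298 K, end minus start is 0.2 kcal/mol.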